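Let us put the step on the board: `CCC(C)(C)[C:5]#[CH:1].C[S:4][OH:9]>>CCC(C)(C)/[CH:5]=[CH:1]/[S@:4](C)=[O:9]`. C1 is the alkyne end and carries one hydrogen. C5, the other alkyne carbon, carries a carbon that bears two methyl groups and an ethyl group. In the second molecule, S4 carries a methyl group and O9, and O9 carries H9.

Two bonds form, C1-S4 and C5-H9, and O9-H9 breaks. The step drawn here, read from left to right, is a syn addition of a sulfenic acid to an alkyne over five centres, giving the vinyl sulfoxide.

How high should this climb be? The forecaster reasoned that bond making and bond breaking would be synchronized in a cyclic transition state, polarized but without separated charges. The forecaster concluded that this should hold the barrier down. The forecaster thought that an alkyl-substituted alkyne should be slightly less electrophilic than an activated one, and that this should keep the barrier up.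

The energy of the whole step invited a second estimate. The forecaster reasoned that turning a triple bond into a double bond should release much energy. It expected a weak oxygen-hydrogen bond and a weak sulfur-oxygen single bond to be traded for a strong carbon-hydrogen bond, a carbon-sulfur bond and a strong sulfur-oxygen double bond.

Now we can write down energies, and one convention comes with them: what follows is electronic energy at ωB97M-V/def2-TZVP on geometries from B3LYP-D3(BJ)/def2-SVP in the gas phase wherever nothing else is named, with each barrier counted from the separated molecules. The calculation gives a 15.3 kcal/mol barrier in electronic energy above the separated molecules at ωB97M-V/def2-TZVP//B3LYP-D3(BJ)/def2-SVP in the gas phase. The blind forecast of 23.0 kcal/mol for the barrier in electronic energy above the separated molecules at ωB97M-V/def2-TZVP//B3LYP-D3(BJ)/def2-SVP in the gas phase lies 7.7 kcal/mol over the calculated value.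

Let us walk through the kinds of energy for this one saddle point. Adding the zero-point term, we write a 13.8 kcal/mol barrier in electronic energy with zero-point energy above the separated molecules at ωB97M-V/def2-TZVP//B3LYP-D3(BJ)/def2-SVP in the gas phase. The next entry on the board is a 13.2 kcal/mol barrier in enthalpy above the separated molecules at ωB97M-V/def2-TZVP//B3LYP-D3(BJ)/def2-SVP in the gas phase. Moving on to free energy, we reach a 25.7 kcal/mol barrier in free energy (harmonic, 1 atm) above the separated molecules at ωB97M-V/def2-TZVP//B3LYP-D3(BJ)/def2-SVP in the gas phase. Treating the low modes after Grimme, we have a 26.6 kcal/mol barrier in free energy (low modes after Grimme, 1 atm) above the separated molecules at ωB97M-V/def2-TZVP//B3LYP-D3(BJ)/def2-SVP in the gas phase.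

The standard state of a free energy for dissolved species is a fixed reference concentration of each species, counted per litre. On that footing the harmonic treatment brings a 23.8 kcal/mol barrier in free energy (harmonic, 1 M) above the separated molecules at ωB97M-V/def2-TZVP//B3LYP-D3(BJ)/def2-SVP in the gas phase. The Grimme treatment brings a 24.7 kcal/mol barrier in free energy (low modes after Grimme, 1 M) above the separated molecules at ωB97M-V/def2-TZVP//B3LYP-D3(BJ)/def2-SVP in the gas phase.

Up to now every count has started from the separated molecules. The other starting point is the complex of the two partners, at the reactant end of the path. From there we find a 22.2 kcal/mol barrier in electronic energy above the complex of the two partners at ωB97M-V/def2-TZVP//B3LYP-D3(BJ)/def2-SVP in the gas phase. The same start, in free energy, brings a 21.1 kcal/mol barrier in free energy (low modes after Grimme, 1 M) above the complex of the two partners at ωB97M-V/def2-TZVP//B3LYP-D3(BJ)/def2-SVP in the gas phase.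

Where does the step lead? The path ends with a reaction energy in electronic energy between the minima at the two ends of the path at ωB97M-V/def2-TZVP//B3LYP-D3(BJ)/def2-SVP in the gas phase that comes to -23.8 kcal/mol. The double-zeta geometry level shows a reaction energy in electronic energy between the minima at the two ends of the path at B3LYP-D3(BJ)/def2-SVP in the gas phase that comes to -16.0 kcal/mol. The two sides also have a reaction energy in electronic energy between the separate, relaxed molecules of the two sides at ωB97M-V/def2-TZVP//B3LYP-D3(BJ)/def2-SVP in the gas phase that comes to -30.8 kcal/mol. The blind forecast of -36.0 kcal/mol for the reaction energy in electronic energy between the separate, relaxed molecules of the two sides at ωB97M-V/def2-TZVP//B3LYP-D3(BJ)/def2-SVP in the gas phase lies 5.2 kcal/mol under the calculated value.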